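Two bonds have to be made in `C[C:9]#[N+:6][O-:4].CCN(C)[C:7]#[N:2]>>CCN(C)[c:7]1[o:4][n:6][c:9](C)[n:2]1`: C9-N2 and O4-C7. I find no bond that has to be broken outright, and no atom leaves either partner. C9-N6 and N2-C7 are drawn triple on the left, and both stand inside the ring on the right. N6-O4 stands in that ring too. I walk round the product ring: C7, O4, N6, C9, N2, and back to C7. That makes five atoms. C7 carries the nitrogen with its ethyl and methyl groups, and C9 carries a methyl group. As drawn, from left to right, this step is a 1,3-dipolar cycloaddition of a nitrile oxide to a nitrile.

The structures give me atoms and bonds. They give me no energy. I put my questions down. How high is the saddle point? From which zero do I count it? How far does the number move with the method, and how far with the medium?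

I need a convention now: what follows is electronic energy at ωB97M-V/def2-TZVP on geometries from B3LYP-D3(BJ)/def2-SVP in the gas phase wherever nothing else is named, with each barrier counted from the separated molecules. On that footing the calculation finds a barrier of 11.4 kcal/mol in electronic energy above the separated molecules at ωB97M-V/def2-TZVP//B3LYP-D3(BJ)/def2-SVP in the gas phase.

That count starts from two molecules apart. They also form a complex, and that minimum is a starting point of its own. The saddle point then stands at a barrier of 20.3 kcal/mol in electronic energy above the complex of the two partners at ωB97M-V/def2-TZVP//B3LYP-D3(BJ)/def2-SVP in the gas phase. Both numbers describe one structure. I want the distance between the two zeros, and I take it at the level that made the geometry. Counted from the complex of the two partners the barrier in electronic energy at B3LYP-D3(BJ)/def2-SVP in the gas phase is 11.7 kcal/mol higher than counted from the separated molecules. Keep basis-set superposition in mind: with a double-zeta basis, partners that sit close use each other's basis functions, so the complex and the saddle point both come out a few kcal/mol too low relative to the separated molecules.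

Next I keep the structures and change the method. With the saddle point and the minima on both sides kept as optimised at B3LYP-D3(BJ)/def2-SVP, the barrier in electronic energy above the separated molecules in the gas phase comes to 8.2 kcal/mol at B3LYP-D3(BJ)/def2-SVP, 12.4 kcal/mol at B3LYP/6-31G(d), 8.6 kcal/mol at PBE0-D3(BJ)/def2-SVP, 14.4 kcal/mol at ωB97X-D/def2-TZVP and 11.4 kcal/mol at ωB97M-V/def2-TZVP. I now hold each method against the level that made the geometry. I start with the small basis. Going from B3LYP-D3(BJ)/def2-SVP to B3LYP/6-31G(d)//B3LYP-D3(BJ)/def2-SVP, in electronic energy in the gas phase, raises the barrier, counted from the separated molecules, by 4.2 kcal/mol (this shift includes the effect of dropping the dispersion correction). I move on to the second method. Going from B3LYP-D3(BJ)/def2-SVP to PBE0-D3(BJ)/def2-SVP//B3LYP-D3(BJ)/def2-SVP, in electronic energy in the gas phase, moves the barrier, counted from the separated molecules, by 0.4 kcal/mol, which counts as about the same. I finish with the third. Going from B3LYP-D3(BJ)/def2-SVP to ωB97X-D/def2-TZVP//B3LYP-D3(BJ)/def2-SVP, in electronic energy in the gas phase, raises the barrier, counted from the separated molecules, by 6.2 kcal/mol.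

Last comes the medium. I begin with one solvent and its two continuum models. Going from the gas phase to a conductor-like polarizable continuum model of acetonitrile at B3LYP-D3(BJ)/def2-SVP, in electronic energy, raises the barrier, counted from the separated molecules, by 5.5 kcal/mol. Going from the gas phase to the SMD (solvation model based on density) continuum model of acetonitrile at B3LYP-D3(BJ)/def2-SVP, in electronic energy, raises the barrier, counted from the separated molecules, by 5.9 kcal/mol. Then I take the second solvent, again with both models. Going from the gas phase to a conductor-like polarizable continuum model of toluene at B3LYP-D3(BJ)/def2-SVP, in electronic energy, raises the barrier, counted from the separated molecules, by 2.9 kcal/mol. Going from the gas phase to the SMD (solvation model based on density) continuum model of toluene at B3LYP-D3(BJ)/def2-SVP, in electronic energy, raises the barrier, counted from the separated molecules, by 3.9 kcal/mol.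

Where does the step lead once the ring is closed? The step has a -60.4 kcal/mol reaction energy in electronic energy between the minima at the two ends of the path at ωB97M-V/def2-TZVP//B3LYP-D3(BJ)/def2-SVP in the gas phase. It also has a -53.1 kcal/mol reaction energy in electronic energy between the minima at the two ends of the path at B3LYP-D3(BJ)/def2-SVP in the gas phase.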